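Groups at the reacting atoms, read straight off `C=[C:3]([N:7]=[C:5](O)O)[C:2](C)=O>>C=[C:3]=[N:7][C:5](O)(O)[C:2](C)=O`: C3 carries a methylene end through a double bond, the nitrogen N7, and an acetyl group whose carbonyl carbon is C2. Besides C3, C2 bears a methyl group and the carbonyl oxygen. N7 has no hydrogen on it and links C3 by a single bond to C5, with a double bond on the C5 side. C5 carries two hydroxyl groups, and those two oxygens plus N7 are all its neighbours. By its class are meant the steps of two public data sets, computed anew, that share its pattern of bonds formed, broken and changed in order between the same elements.

Note to self on the reactant: an open chain with a branch at C3, no ring anywhere, no formal charge on any atom. What happens is a shift of the acetyl group across the nitrogen. C2-C3 breaks and C5-C2 forms, so the acetyl group leaves C3 and ends up on C5, and it travels whole, with its methyl group and carbonyl oxygen untouched. N7 stays bonded to both C3 and C5, but the double bond changes sides: C3-N7 rises to a double bond, and C5-N7 drops to a single bond. No hydrogen moves anywhere in this step. At the saddle point the reacting atoms C2, C3, N7 and C5 form a ring of four atoms. New in the product, `C=[C:3]=[N:7][C:5](O)(O)[C:2](C)=O`: C5 has four single bonds, to N7, C2 and the two hydroxyl oxygens, and C3 bears two double bonds, one to the methylene carbon and one to N7, with no third neighbour left on it.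

Counted from the minimum at the reactant end of the path: electronic energies, gas phase, geometries from B3LYP-D3(BJ)/def2-SVP throughout. Between B3LYP/def2-SVP and B3LYP-D3(BJ)/def2-SVP this step's barrier moves by -0.3 kcal/mol: from 92.8 kcal/mol to 92.5 kcal/mol. Its class, 135 steps computed alike, has a median of -0.6 kcal/mol for that change, with eight of ten from -1.4 kcal/mol to +0.3 kcal/mol: this step lies inside that span. A next step of this class computed alike: its barrier at B3LYP/def2-SVP plus the class's median, give or take 0.9 kcal/mol, is what to expect at B3LYP-D3(BJ)/def2-SVP: it held in eight of ten or more of these steps. For this step too the sum came within the allowance: 92.2 kcal/mol, 0.3 kcal/mol from its barrier at B3LYP-D3(BJ)/def2-SVP; with nothing added the two barriers lie 0.3 kcal/mol apart; this step is one of the 135 steps counted.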